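On both sides of the step every bond stays in place, and each pair of rings keeps its single linking bond. The step, each time, is a rotation about the bond between two aromatic rings, through the flat form. You asked in one line: how do the barriers of these three rank? The source of both energies and geometries is OrbMol v2, a neural network potential. Each drawing sets a fused bicyclic system on one side of the linking bond and a single ring on the other, and the atoms flanking that bond are the place to start reading.

Begin with molecule A, `[cH:5]1[c:2](-[c:4]2[c:8]3[cH:7]cccc3nc[cH:1]2)[c:3](C2CC2)nc(N)n1`. An aminopyrimidine carrying a cyclopropyl ring is joined through C2 to C4 of a quinoline, and its amino group sits opposite C2 on the ring. H7 lies on the benzene half of the quinoline, on the carbon bonded to C8. Of the four atoms beside the axis of molecule A, C8 belongs to a fused ring, C1 bears a hydrogen, C3 bears a branched alkyl carbon and C5 bears a hydrogen. Going through the plane brings C8 of molecule A past C5 and C1 past C3. The twist of one ring against the other of molecule A goes from about 65° at the outset to 5° at the top and to about 75° at the finish.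

Next take molecule B, `c1c2[nH][cH:16][c:10](-[c:13]3[cH:9]n(c[c:15]3[C@]3(C)c4cc(Cl)ccc4N(C)[CH2:11]3)C)[c:12]2cc(c1)Cl`. A methylated pyrrole is joined through C13 to C10 of a chloroindole, and the pyrrole also carries a chlorinated indoline. H11 belongs to the methylene group of that indoline, bonded to its ring nitrogen. Next to the axis of molecule B, C15 bears a branched alkyl carbon, C9 bears a hydrogen, C12 belongs to a fused ring and C16 bears a hydrogen. In the flat form of molecule B C15 lines up with C16, and C9 with C12. At the outset the twist about C13-C10 of molecule B is about 85°, at the top 3°, at the finish about 80°.

Last comes molecule C, `C1NCCN(c2cc(-c3[cH:22][c:21](-[c:23]4[n:17]([CH:20]5CCOCC5)nc[cH:24]4)[c:19]4n3ncnc4N)ccc2)C1`. An amino-substituted pyrrolotriazine, with a phenyl ring bearing piperazine, is joined through C21 to C23 of a pyrazole. H20 is the single hydrogen on the tetrahydropyran carbon bonded to N17, and H22 lies on the pyrrole part of the fused system. Around C23-C21 of molecule C, C19 belongs to a fused ring, C22 bears a hydrogen, N17 bears a branched alkyl carbon and C24 bears a hydrogen. At the top N17 of molecule C faces C22 and C24 faces C19. At the outset the twist of one ring against the other of molecule C is about 75°, at the top 19°, at the finish about 65°.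

The potential imitates ωB97M-V in def2-TZVPD. Now follow the named hydrogen pairs in each drawing. At the top, where C8 of molecule A meets C5, H7···H5 is down to 1.76 Å. Where C15 of molecule B passes C16, H11···H16 closes to 2.25 Å at the top. Where N17 of molecule C passes C22, H20···H22 closes to 1.82 Å at the top.

The zero is the starting form, in gas-phase electronic energy. The calculation returns a 19.5 kcal/mol barrier for molecule A and a barrier of 7.3 kcal/mol for molecule B. The remaining climb is a barrier of 14.0 kcal/mol for molecule C. Each barrier comes from one starting conformer only. Compare the end forms as well. End minus start of molecule A comes to 0.9 kcal/mol, and the two count as level. From the lowest barrier to the highest the order is molecule B, molecule C, molecule A. Counted from the start, the final form of molecule B is 1.6 kcal/mol higher. These molecules differ in more than the groups next to the axis. End minus start of molecule C comes to 0.5 kcal/mol, and the two count as level. A single transition state was located for each molecule, and others may exist.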